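`[F:3][C:1][Cl:5].CC[SiH3:6]`

Two bonds have to form, C1-Si6 and C1-H6, and one has to break, Si6-H6, in the reaction `[F:3][C:1][Cl:5].CC[SiH3:6]>>CC[SiH2:6][C@@H:1]([F:3])[Cl:5]`. As drawn, from left to right, this step is an insertion of a singlet carbene into the Si-H bond of a hydrosilane. On the left side stand two partners. In `[F:3][C:1][Cl:5]` the carbon C1 has just two neighbours, F3 and Cl5, and bears no hydrogen. In `CC[SiH3:6]` the silicon Si6 has four neighbours: an ethyl group, joined through its methylene end, and three hydrogens, among them H6. On the right side stands a single molecule, `CC[SiH2:6][C@@H:1]([F:3])[Cl:5]`. There C1 has four different neighbours, namely F3, Cl5, Si6 and the former H6, while Si6 keeps the ethyl group and two hydrogens and has C1 in the place of H6. The count of neighbours at C1 goes from two to four, and at Si6 it stays at four. Both new bonds end on the same carbon, and the hydrogen H6 changes its partner from Si6 to C1. The bonds F3-C1 and C1-Cl5 are drawn single on both sides of the arrow, and no formal charge is drawn anywhere. The drawing fixes the atoms that change partners. It leaves open the place and the height of the transition state, and the energy that separates the two ends of the path.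

The setting, unless another is named: electronic energy, B3LYP-D3(BJ)/def2-SVP, the gas phase, with a barrier measured from the complex of the two partners. The charges are IAO charges and the bond orders are of Wiberg's kind, in the IAO basis. On the stretch in which the bonds change, the atoms to look at are C1, Si6 and H6. The point at 51% of the stretch of the path in which the bonds change has an electronic energy at B3LYP-D3(BJ)/def2-SVP in the gas phase of 6.6 kcal/mol above the complex of the two partners, with 2.31 Å for C1-Si6 (bond order 0.33), 1.98 Å for C1-H6 (0.19), 1.53 Å for Si6-H6 (0.74). Where does the transition state lie? The transition state is reached at 62% of the stretch of the path in which the bonds change. What distances do C1, Si6 and H6 have at that place? The point at 62% of the stretch of the path in which the bonds change has an electronic energy at B3LYP-D3(BJ)/def2-SVP in the gas phase of 7.2 kcal/mol above the complex of the two partners, with 2.19 Å for C1-Si6 (bond order 0.42), 1.80 Å for C1-H6 (0.31), 1.56 Å for Si6-H6 (0.62). How high does the barrier stand? The climb comes out as a barrier of 7.2 kcal/mol at B3LYP-D3(BJ)/def2-SVP in the gas phase, in electronic energy, above the complex of the two partners. Beside it stands a barrier of 8.1 kcal/mol at ωB97M-V/def2-TZVP//B3LYP-D3(BJ)/def2-SVP in the gas phase, in electronic energy, above the complex of the two partners. How far have the three forming and breaking bonds come at this saddle point? Early or late is judged here by the bond orders: on average the three forming and breaking bonds have come 39% of their way at the transition state (early under 40%, late over 60%), which makes it early; the place on the way, in per cent of the stretch, is a second measure. The path has a single stage. Beyond the transition state, the atom to look at is the hydrogen H6, with its two partners C1 and Si6. The point at 76% of the stretch of the path in which the bonds change has an electronic energy at B3LYP-D3(BJ)/def2-SVP in the gas phase of 3.1 kcal/mol above the complex of the two partners, with 2.07 Å for C1-Si6 (bond order 0.57), 1.45 Å for C1-H6 (0.60), 1.68 Å for Si6-H6 (0.34). At 76% of that stretch the path is not yet at its end: the energy there lies 70.4 kcal/mol above the minimum at the product end of the path. The calculation gives a reaction energy of -67.3 kcal/mol at B3LYP-D3(BJ)/def2-SVP in the gas phase, in electronic energy, between the minima at the two ends of the path.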